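Exam question: follow the reaction `C=C/[CH:6]=[N+:9](/C)[O-:4].C[C:7]#[C:1]c1ccco1>>C=C[C@@H:6]1[N:9](C)[O:4][C:1](c2ccco2)=[C:7]1C` along its path, and state where the transition state lies and how high the barrier stands.

In the left-hand molecule, C6 carries a vinyl group and one hydrogen and is joined by a double bond to N9. N9 bears a methyl group and the formal positive charge, and O4, bonded to N9, bears the formal negative charge. In the right-hand molecule, C7 and C1 are joined by a triple bond. C7 carries a methyl group, and C1 carries a furan ring, attached through the ring carbon next to the ring oxygen.

The step drawn here, read from left to right, is a 1,3-dipolar cycloaddition of a nitrone to an alkyne.

The product as drawn holds a new ring of five atoms, and it has no formal charges. Two bonds form, C6-C7 and O4-C1. C6-N9 drops to a single bond. C7-C1, a triple bond on the left, is a double bond on the right. N9-O4 is drawn as a single bond on both sides. The substituents stay where they were: the vinyl group on C6, the methyl group on N9, the methyl group on C7 and the furan ring on C1. The vinyl double bond and the furan ring are drawn alike on both sides. C6 now has four different substituents.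

For the numbers that come next, unless something else is named, an energy here is an electronic energy at B3LYP-D3(BJ)/def2-SVP in the gas phase and a barrier is counted from the complex of the two partners. By bond order is meant the Wiberg bond order in the IAO basis, by charge the IAO charge.

The pairs to look at are C6 with C7 and O4 with C1, and at 25% of the stretch of the path in which the bonds change, the electronic energy at B3LYP-D3(BJ)/def2-SVP in the gas phase is 17.2 kcal/mol above the complex of the two partners, with C6-C7 at 2.40 Å (bond order 0.16), O4-C1 at 2.27 Å (0.16).

Where does the transition state lie? The transition state lies at 42% of the stretch of the path in which the bonds change.

How high is the barrier? The calculation finds a barrier that comes to 20.0 kcal/mol in electronic energy above the complex of the two partners at B3LYP-D3(BJ)/def2-SVP in the gas phase. Beside it stands a barrier that comes to 21.2 kcal/mol in electronic energy above the complex of the two partners at ωB97M-V/def2-TZVP//B3LYP-D3(BJ)/def2-SVP in the gas phase.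

How far have the two forming bonds come at the transition state? At the transition state the two forming bonds stand, on average, at 33% of their change in bond order; under 40% counts as early and over 60% as late, so it is early; the per cent of the stretch measures something else, the place on the way. The path runs in one stage.

The atoms to look at next are again C6, C7, O4 and C1: at 96% of the stretch of the path in which the bonds change, the electronic energy at B3LYP-D3(BJ)/def2-SVP in the gas phase is 17.7 kcal/mol below the complex of the two partners, with C6-C7 at 1.56 Å (bond order 0.93), O4-C1 at 1.49 Å (0.93). The path goes on beyond the point at 96% of that stretch: the energy there is still 13.4 kcal/mol above the minimum at the product end of the path. The step has a -31.1 kcal/mol reaction energy in electronic energy between the minima at the two ends of the path at B3LYP-D3(BJ)/def2-SVP in the gas phase.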